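`CC[N+:9](=[CH2:5])[O-:4].CCC(=O)/[CH:8]=[CH:6]\C`

The ring in which the bonds change at the saddle point has five atoms, C5, N9, O4, C6 and C8, and the reaction as drawn is `CC[N+:9](=[CH2:5])[O-:4].CCC(=O)/[CH:8]=[CH:6]\C>>CCC(=O)[C@@H:8]1[CH2:5][N:9](CC)[O:4][C@@H:6]1C`.

As drawn, from left to right, this step is a 1,3-dipolar cycloaddition of a nitrone to an alkene.

Reading the structures: C5 is the methylene end of `[CH2:5]=[N+:9]([O-:4])CC`, N9 carries the ethyl group, and O4 is the oxygen on N9. In `C/[CH:6]=[CH:8]\C(=O)CC`, C8 carries the propanoyl group and C6 the methyl group. Two bonds form: C5-C8 and O4-C6. C5-N9 drops to a single bond. C8-C6 drops to a single bond. The saddle point here is the endo one, with the propanoyl carbonyl group s-cis to the reacting C8-C6 double bond.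

The saddle point and the minima on both sides were optimised at B3LYP-D3(BJ)/def2-SVP in gas phase, and every other level is a single point on those geometries. What does each other level do to the barrier? How high is the barrier at each one? And what reaction energy does each give?

Convention for these notes: energies are given in electronic energy at B3LYP-D3(BJ)/def2-SVP in the gas phase and a barrier is counted from the separated molecules, unless something else is named.

Shifts come before barriers, all with the geometry's own level as reference. Start with the other level bearing that functional's name: set against B3LYP-D3(BJ)/def2-SVP, B3LYP/6-31G(d)//B3LYP-D3(BJ)/def2-SVP raises the barrier, counted from the separated molecules, by 9.1 kcal/mol (this shift includes the effect of dropping the dispersion correction); both barriers are in electronic energy in the gas phase.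

Next comes a series of three levels sharing one functional, taken basis set by basis set. Opening that series: set against B3LYP-D3(BJ)/def2-SVP, M06-2X/6-31G(d)//B3LYP-D3(BJ)/def2-SVP moves the barrier, counted from the separated molecules, by 0.3 kcal/mol: the two values count as about the same; both barriers are in electronic energy in the gas phase. Second in the series: set against B3LYP-D3(BJ)/def2-SVP, M06-2X/6-311+G(d,p)//B3LYP-D3(BJ)/def2-SVP raises the barrier, counted from the separated molecules, by 2.6 kcal/mol; both barriers are in electronic energy in the gas phase. Third in the series: set against B3LYP-D3(BJ)/def2-SVP, M06-2X/def2-TZVP//B3LYP-D3(BJ)/def2-SVP raises the barrier, counted from the separated molecules, by 4.6 kcal/mol; both barriers are in electronic energy in the gas phase.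

Then a different functional: set against B3LYP-D3(BJ)/def2-SVP, ωB97X-D/6-311+G(d,p)//B3LYP-D3(BJ)/def2-SVP raises the barrier, counted from the separated molecules, by 4.9 kcal/mol; both barriers are in electronic energy in the gas phase.

Now the barriers themselves, in that same order. The reference level has a barrier of 2.7 kcal/mol at B3LYP-D3(BJ)/def2-SVP in the gas phase, in electronic energy, above the separated molecules. The next entry is a barrier of 11.8 kcal/mol at B3LYP/6-31G(d)//B3LYP-D3(BJ)/def2-SVP in the gas phase, in electronic energy, above the separated molecules. The series of three opens with a barrier of 2.4 kcal/mol at M06-2X/6-31G(d)//B3LYP-D3(BJ)/def2-SVP in the gas phase, in electronic energy, above the separated molecules. Its second entry is a barrier of 5.3 kcal/mol at M06-2X/6-311+G(d,p)//B3LYP-D3(BJ)/def2-SVP in the gas phase, in electronic energy, above the separated molecules. Its third entry is a barrier of 7.3 kcal/mol at M06-2X/def2-TZVP//B3LYP-D3(BJ)/def2-SVP in the gas phase, in electronic energy, above the separated molecules. The list closes with a barrier of 7.6 kcal/mol at ωB97X-D/6-311+G(d,p)//B3LYP-D3(BJ)/def2-SVP in the gas phase, in electronic energy, above the separated molecules.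

Now the reaction energies, from the two reactants to `CCC(=O)[C@@H]1CN(CC)O[C@@H]1C`, in the same order. The reference level has a reaction energy of -29.8 kcal/mol at B3LYP-D3(BJ)/def2-SVP in the gas phase, in electronic energy, between the separate, relaxed molecules of the two sides. The next entry is a reaction energy of -24.5 kcal/mol at B3LYP/6-31G(d)//B3LYP-D3(BJ)/def2-SVP in the gas phase, in electronic energy, between the separate, relaxed molecules of the two sides. The series of three opens with a reaction energy of -40.2 kcal/mol at M06-2X/6-31G(d)//B3LYP-D3(BJ)/def2-SVP in the gas phase, in electronic energy, between the separate, relaxed molecules of the two sides. Its second entry is a reaction energy of -35.7 kcal/mol at M06-2X/6-311+G(d,p)//B3LYP-D3(BJ)/def2-SVP in the gas phase, in electronic energy, between the separate, relaxed molecules of the two sides. Its third entry is a reaction energy of -33.6 kcal/mol at M06-2X/def2-TZVP//B3LYP-D3(BJ)/def2-SVP in the gas phase, in electronic energy, between the separate, relaxed molecules of the two sides. The list closes with a reaction energy of -32.9 kcal/mol at ωB97X-D/6-311+G(d,p)//B3LYP-D3(BJ)/def2-SVP in the gas phase, in electronic energy, between the separate, relaxed molecules of the two sides.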